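At the reactant end of the path, before any bond has started to change, two separate molecules stand at the start of the change written here: `COc1cccc([C:4](=[O:6])[CH:8]=[C:1]=[O:10])c1.C[C:7]#[CH:2]>>COc1cccc(-[c:4]2[o:6][c:7](C)[cH:2][c:1](=[O:10])[cH:8]2)c1`. The step drawn here, read from left to right, is a [4+2] cycloaddition of an alpha-oxoketene with an alkyne to a 4H-pyran-4-one.

What does the alpha-oxoketene offer at its reacting atoms? Its chain runs through four heavy atoms and ends in a fifth. O6 is double-bonded to C4, C4 is single-bonded to C8, C8 is double-bonded to C1, and C1 is double-bonded to O10. The atoms O6, C4, C8 and C1 make up the four-atom stretch that enters the new ring.

What does the alkyne offer? It is propyne. C7 and C2 are joined by the triple bond. C7 bears the methyl group and C2 bears a hydrogen.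

What else sits on the reacting atoms? C4 bears a benzene ring, and that ring carries a methoxy group meta to the ring carbon attached to C4. C8 bears one hydrogen. C1 bears O10 and has no other substituent.

Which new bonds are needed? Two bonds form. O6-C7 joins the carbonyl oxygen to the alkyne carbon that bears the methyl group. C1-C2 joins the ketene carbon to the alkyne carbon that bears the hydrogen. As drawn, no bond breaks.

What becomes of the bonds already present? With the product written in localised bonds, C4-C8 rises to a double bond. O6-C4 drops to a single bond, and so does C8-C1. C7-C2 drops from a triple to a double bond. C1 and O10 are drawn doubly bonded at both ends of the path.

What stands at the product end? The new ring has six atoms, running O6, C7, C2, C1, C8, C4 and back to O6. O6 is the ring oxygen. C7 bears the methyl group, C2 and C8 each bear a hydrogen, C1 bears the carbonyl oxygen O10, and C4 bears the methoxy-substituted benzene ring.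

Between these two ends lies the saddle point. How far have the two new bonds come there, and where does this step stand among its like?

Counted from the complex of the two partners, the energies are electronic, at B3LYP-D3(BJ)/def2-SVP in the gas phase; how far a bond has come is measured by the share made of its change in Wiberg bond order from end to end of the path. The barrier comes to 18.1 kcal/mol, the reaction energy to -57.5 kcal/mol. The saddle point has O6-C7 at 2.34 Å (bond order 0.12) and C1-C2 at 1.98 Å (bond order 0.39).

On the mean the two forming bonds have come 24% of their way at the saddle point; the 102 steps of its class computed alike show a median of 24%, eight of ten between 15% and 27%: this step lies inside that span. These steps split at their median reaction energy, -58.8 kcal/mol: the more downhill half has its saddle points at a median of 21%, the other half at 26%: in this class the bonds have come less far at the saddle points of the more downhill steps; this step is of the less downhill half. Its class beside two others computed alike, in the order of their median reaction energies; each gives that median and the median of how far the bonds have come at the saddle points: this step's class, 102 steps: -58.8 kcal/mol, 24%; a [3,3]-sigmatropic rearrangement of an allylic cyanate or thiocyanate to an isocyanate or isothiocyanate, 162 steps: -29.8 kcal/mol, 38%; a sulfoxide syn elimination, 34 steps: +1.1 kcal/mol, 50%.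

Over the steps of this step's class the bond in O6-C7's place is the further along at the saddle point in 0 of every 100, the one in C1-C2's place in 81; in 19 the two are level or no call can be made; in this step C1-C2 is the further along. Within 9 points of the median of this step's class: there lie eight of ten or more of its steps, and so much a next step of the class has to allow for; less far the more downhill that next step is. At the more reliable ωB97M-V/def2-TZVP the median reaction energy for the sulfoxide syn elimination would be about +10 kcal/mol in place of +1.1 kcal/mol.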